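Let us start with what is on the board: `C[CH:1](NCC(N)O)[OH:4]`. C1 carries four things: a methyl group, a nitrogen that leads on through a methylene to a second carbon bearing an amino group and a hydroxyl group, the hydrogen H1, and the oxygen O4. O4 in turn carries H4. On the product side we have `C[C:1](=[O:4])NCC(N)O` and `[H][H]`. Reading across, C1-H1 breaks, O4-H4 breaks, H4-H1 forms, and C1-O4 rises to a double bond. The reacting atoms C1, H1, H4 and O4 close a ring of four atoms at the transition state.

What would one say from the drawing alone? The forecaster reasoned that everything happens across this one four-centre arrangement, so the path should run in a single stage with no intermediate. It reasoned that such an elimination should be costly, because H1 would have to move toward H4 while the new bonds develop inside so small a ring. The forecaster thought that the nitrogen on C1 could push electron density toward the carbon and ease the departure of H1. It reasoned also that the product carbonyl group would be conjugated with that nitrogen, and that this should pull the barrier down. The methyl group was expected to help in the same direction, and the distant aminol end was expected to stay out of it. On the sequence, the forecaster judged C1-H1 to be the weaker of the two breaking bonds and H1 to be the atom that would have to travel, so C1-H1 should change ahead of O4-H4. With the dihydrogen bond and the carbonyl group both expected to be only partly developed at the top, the forecaster pictured a transition state roughly midway.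

Now we walk the path. Two conventions for what we write on the board: energies are given in electronic energy at B3LYP-D3(BJ)/def2-SVP in the gas phase, unless something else is named, and a barrier is counted from the minimum at the reactant end of the path; and the bond orders are of Wiberg's kind, in the IAO basis and the charges are IAO charges.

We begin near the reactant end and look at where H1 stands relative to C1, and whether H4 still sits on O4: 5% into the stretch of the path in which the bonds change, the electronic energy at B3LYP-D3(BJ)/def2-SVP in the gas phase stands at 22.3 kcal/mol above the minimum at the reactant end of the path; H4-H1 is 1.78 Å long (bond order 0.01), C1-H1 is 1.39 Å long (0.77), O4-H4 is 0.96 Å long (0.84).

Next we go to the top of the profile and look at the same three bonds of the ring again. 57% into that stretch the energy stands at 55.8 kcal/mol; H4-H1 is 1.36 Å long (bond order 0.25), C1-H1 is 2.06 Å long (0.15), O4-H4 is 1.07 Å long (0.55).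

Where does this top lie on the way from reactant to product? The blind forecast that the transition state would be central holds: judged by how far the bond changes have come, the transition state is central.

Do the two breaking bonds go together or in turn? On that question, the forecast that C1-H1 would change before O4-H4 along the path holds: along the path O4-H4 lags behind C1-H1.

And the new bond between the two hydrogens: along the path C1-H1 changes before H4-H1.

As for the profile as a whole, the blind forecast that the path would run in one stage holds: the path runs in one stage.

That leaves the height. Along this path the calculation finds a barrier in electronic energy above the minimum at the reactant end of the path at B3LYP-D3(BJ)/def2-SVP in the gas phase that comes to 55.8 kcal/mol. A single point on the same geometries yields a barrier in electronic energy above the minimum at the reactant end of the path at ωB97M-V/def2-TZVP//B3LYP-D3(BJ)/def2-SVP in the gas phase that comes to 60.8 kcal/mol. For the number itself, the blind forecast of 75.0 kcal/mol for the barrier in electronic energy above the minimum at the reactant end of the path at B3LYP-D3(BJ)/def2-SVP in the gas phase lies 19.2 kcal/mol over the calculated value.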